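Let us start at the reactant end of the path, with the two molecules on the board. The step as drawn is `O=C1CC[N+:1](=[CH2:9])[N-:6]1.COB(OC)[CH:7]=[CH2:2]>>COB(OC)[C@@H:7]1[CH2:9][N:1]2CCC(=O)[N:6]2[CH2:2]1`. As drawn, from left to right, this step is a 1,3-dipolar cycloaddition of an azomethine imine to an alkene.

On the left we have `O=C1CC[N+:1](=[CH2:9])[N-:6]1`, a five-membered ring. It holds a carbonyl carbon, two methylene carbons and two nitrogens, N1 and N6, which are joined to each other. N1 bears the plus sign and has a double bond out of the ring to the methylene carbon C9. N6 bears the minus sign and is bonded to the carbonyl carbon. The other molecule is `COB(OC)[CH:7]=[CH2:2]`, an alkene with the dimethoxyboryl group on C7 and a terminal methylene carbon, C2.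

One convention for what comes: bond orders are Wiberg bond orders in the IAO basis. Now we can read off the drawing what has to happen. C9 has to bond to C7, and N6 has to bond to C2, so two bonds form. Each of them joins an end of the three-atom unit C9, N1, N6 to an end of the alkene. The double bonds C9-N1 and C7-C2 each drop to a single bond. The product, `COB(OC)[C@@H]1CN2CCC(=O)N2C1`, has two five-membered rings that share one bond. The transition state we follow has the endo shape, with the dimethoxyboryl group as the reference group.

To walk along the path we need energies, and unless something else is named, an energy here is an electronic energy at B3LYP-D3(BJ)/def2-SVP in the gas phase and a barrier is counted from the complex of the two partners. Let us watch the two pairs of atoms, C9 with C7 and N6 with C2: at 2% of the stretch of the path in which the bonds change, the electronic energy at B3LYP-D3(BJ)/def2-SVP in the gas phase is 5.0 kcal/mol above the complex of the two partners, with C9-C7 at 2.91 Å (bond order 0.04), N6-C2 at 2.64 Å (0.07).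

Where does the transition state lie? The transition state is reached at 53% of the stretch of the path in which the bonds change. The saddle point carries a barrier that comes to 13.0 kcal/mol in electronic energy above the complex of the two partners at B3LYP-D3(BJ)/def2-SVP in the gas phase. Alongside it stands a barrier that comes to 15.1 kcal/mol in electronic energy above the complex of the two partners at ωB97M-V/def2-TZVP//B3LYP-D3(BJ)/def2-SVP in the gas phase.

Do C9-C7 and N6-C2 change together, or one after the other? Along the path N6-C2 and C9-C7 change together. The path has a single stage. And how far have the two forming bonds come at the transition state? The two forming bonds have made 38% of their change in bond order at the transition state, on average: by that measure (under 40% early, over 60% late) it is early; where it lies on the way, in per cent of the stretch, is another measure.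

We look again at C9-C7 and N6-C2: at 73% of the stretch of the path in which the bonds change, the electronic energy at B3LYP-D3(BJ)/def2-SVP in the gas phase is 5.7 kcal/mol above the complex of the two partners, with C9-C7 at 1.96 Å (bond order 0.67), N6-C2 at 1.84 Å (0.69). At 73% of that stretch the path is not yet at its end: the energy there lies 33.4 kcal/mol above the minimum at the product end of the path. Between the two ends of the path the calculation finds a reaction energy of -27.7 kcal/mol in electronic energy between the minima at the two ends of the path at B3LYP-D3(BJ)/def2-SVP in the gas phase.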